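Start with what is drawn. The diene `Br/[CH:9]=[CH:2]/[CH:7]=[CH2:4]` carries a bromine on C9, one end of its four-carbon chain; the other end, C4, is an unsubstituted methylene. In the partner `O=C1OC[CH:8]=[CH:1]1`, a five-membered lactone, C1 is attached to the carbonyl carbon and C8 to the methylene group next to the ring oxygen. The product `O=C1OC[C@H:8]2[C@H:9](Br)[CH:2]=[CH:7][CH2:4][C@@H:1]12` tells which ends meet. C4-C1 forms and C9-C8 forms, so the bromine-bearing carbon ends up beside the lactone's methylene side. C4-C7, C2-C9 and C1-C8 each drop to a single bond, while C7-C2 rises to a double bond. At the saddle point the reacting atoms form a ring of six atoms, and its shape is exo.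

What has to be fixed before any energy means something? The convention: energies are given in electronic energy at B3LYP-D3(BJ)/def2-SVP in the gas phase, unless something else is named, and a barrier is counted from the separated molecules. The saddle point and the minima on both sides were optimised there, and every other level named below is a single point on those structures.

How high is the barrier at the geometry's own level? The optimised structures yield a 13.5 kcal/mol barrier in electronic energy above the separated molecules at B3LYP-D3(BJ)/def2-SVP in the gas phase. And what lies on the product side? The calculation finds a reaction energy in electronic energy between the separate, relaxed molecules of the two sides at B3LYP-D3(BJ)/def2-SVP in the gas phase that comes to -45.1 kcal/mol.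

A sceptic then asks how the number reads under another name. What if the same basis set is kept and the dispersion term is left off? The single points give a 24.4 kcal/mol barrier in electronic energy above the separated molecules at B3LYP/def2-SVP//B3LYP-D3(BJ)/def2-SVP in the gas phase; in electronic energy in the gas phase, the change from B3LYP-D3(BJ)/def2-SVP to B3LYP/def2-SVP//B3LYP-D3(BJ)/def2-SVP raises the barrier, counted from the separated molecules, by 10.9 kcal/mol. What if only the basis set is exchanged? Then one obtains a 17.4 kcal/mol barrier in electronic energy above the separated molecules at B3LYP-D3(BJ)/def2-TZVP//B3LYP-D3(BJ)/def2-SVP in the gas phase, and in electronic energy in the gas phase, the change from B3LYP-D3(BJ)/def2-SVP to B3LYP-D3(BJ)/def2-TZVP//B3LYP-D3(BJ)/def2-SVP raises the barrier, counted from the separated molecules, by 3.9 kcal/mol. What of a different hybrid with the original basis set? Here the result is a 12.0 kcal/mol barrier in electronic energy above the separated molecules at PBE0-D3(BJ)/def2-SVP//B3LYP-D3(BJ)/def2-SVP in the gas phase, and in electronic energy in the gas phase, the change from B3LYP-D3(BJ)/def2-SVP to PBE0-D3(BJ)/def2-SVP//B3LYP-D3(BJ)/def2-SVP lowers the barrier, counted from the separated molecules, by 1.5 kcal/mol.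

Two range-separated levels remain. For one of them, in electronic energy in the gas phase, the change from B3LYP-D3(BJ)/def2-SVP to ωB97X-D/def2-TZVP//B3LYP-D3(BJ)/def2-SVP raises the barrier, counted from the separated molecules, by 8.2 kcal/mol. For the other, in electronic energy in the gas phase, the change from B3LYP-D3(BJ)/def2-SVP to ωB97M-V/def2-TZVP//B3LYP-D3(BJ)/def2-SVP raises the barrier, counted from the separated molecules, by 6.4 kcal/mol.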